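Allyl member: `C=CC[N:9]=[N+:1]=[N-:6].COC(=O)OC[C:5]#[CH:3]>>C=CC[n:9]1[n:1][n:6][cH:3][c:5]1COC(=O)OC`

Ethyl member: `CC[N:9]=[N+:1]=[N-:6].COC(=O)OC[C:5]#[CH:3]>>CC[n:9]1[n:1][n:6][cH:3][c:5]1COC(=O)OC`

Taken from left to right as drawn, the one reaction is a 1,3-dipolar cycloaddition of an azide to an alkyne and so is the other.

One swap separates the two: the allyl member has an allyl group on N9 where the ethyl member has an ethyl group. Left-hand side, both members: an azide, chain N9, N1, N6, and the alkyne with its triple bond C5-C3. C3 is the terminal carbon and holds a hydrogen; C5 holds a methylene linked through oxygen to a methyl carbonate. Right-hand side, both members: one molecule, with a five-membered ring running N9, N1, N6, C3, C5 and back to N9. Two bonds are new on that side: N9-C5 forms and N6-C3 forms, and these two close the ring. No bond breaks. C5-C3 is drawn triple on the left and as a ring bond on the right; N9-N1 and N1-N6 are drawn double on the left and as ring bonds on the right. Now the changed group. On the left it stands directly on N9, the end atom of the azide. On the right it stands on N9 again, now a ring atom bonded to C5. So on both sides it is on an atom whose bonds change. In the allyl group, a methylene links N9 to the carbon-carbon double bond, one carbon away from N9.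

The same structures, those optimised at B3LYP-D3(BJ)/def2-SVP, are used at both levels; for both members the reaction energy is taken between the separate, relaxed molecules of the two sides, right-hand side less left-hand side; lower means more negative or less positive, and a lower member is named only where the two differ by more than 1.0 kcal/mol; gas phase and electronic energy are common to the four reaction energies.

The reaction energies at B3LYP-D3(BJ)/def2-SVP are -80.7 kcal/mol (the allyl member) and -79.4 kcal/mol (the ethyl member); the allyl member's reaction energy is the lower of the two, by 1.3 kcal/mol.

At ωB97M-V/def2-TZVP, -79.2 kcal/mol is computed as the reaction energy of the allyl member, -78.2 kcal/mol as that of the ethyl member: a difference of 1.0 kcal/mol, too close to call.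

The ethyl member's reaction energy less the allyl member's equals the energy of an exchange on paper, in which the ethyl member's reaction runs forwards and the allyl member's backwards.

The allyl member's reaction energy shifts by +1.5 kcal/mol between B3LYP-D3(BJ)/def2-SVP and ωB97M-V/def2-TZVP; the ethyl member's shifts by +1.2 kcal/mol; the difference between the two changes by 0.3 kcal/mol, from +1.3 kcal/mol to +1.0 kcal/mol.

From 327 reactions of this class 420 pairs were formed and counted: this change of level shifts a reaction energy by 0.6 kcal/mol and the difference within a pair by 0.4 kcal/mol, median sizes; in eight pairs out of ten the difference changes by at most 0.8 kcal/mol; of 264 pairs with a lower member at B3LYP-D3(BJ)/def2-SVP, that member is still the lower at ωB97M-V/def2-TZVP in 237, the other one in none, and the call is too close in 27; that count includes this pair.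

Looking ahead to the next pair of this class, estimate the difference at ωB97M-V/def2-TZVP by the one at B3LYP-D3(BJ)/def2-SVP; eight times out of ten the two lie within 0.8 kcal/mol; of the 264 ranked pairs the ranking survives in 237; single reaction energies are shifted more, but less than twice as much: 0.6 kcal/mol against 0.4 kcal/mol in the median; the accuracy of either level is not what these counts test.

For this pair the rule is off by 0.3 kcal/mol, a miss within the 0.8 kcal/mol that covers eight pairs in ten; at B3LYP-D3(BJ)/def2-SVP the lower reaction energy belongs to the allyl member; at ωB97M-V/def2-TZVP the call is too close.

How often such an estimate holds was counted on some computed cases of the class; for further cases it may hold less often.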